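A: Start with the groups on the reacting atoms: `C/[CH:8]=[CH:6]/[CH2:5][O:1]/[CH:4]=[CH:9]/c1ccc(F)cc1>>C[C@H:8]([CH:6]=[CH2:5])[C@H:9](c1ccc(F)cc1)[CH:4]=[O:1]`. C8 carries a methyl group and C9 carries a fluorophenyl ring. C9 is double-bonded to C4, and O1 joins C4 to C5. C5 is joined to C6, which is double-bonded to C8.

B: Which bonds change?

A: C9-C8 forms and O1-C5 breaks. C4-O1 rises to a double bond, and C5-C6 rises to a double bond. C9-C4 drops to a single bond, and C6-C8 drops to a single bond. As drawn, from left to right, this step is a Claisen-type [3,3]-sigmatropic rearrangement of an allyl vinyl or allyl aryl ether, sulfide or amine.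

B: What would one expect from the structures?

A: The forecaster reasoned that the fluorophenyl group on C9 was conjugated with the vinyl ether double bond and that C9 would lose this on becoming saturated. That loss should raise the barrier somewhat above that of a bare allyl vinyl ether and should trim the driving force. The forecaster thought the methyl group on C8 would add a small cost to bond formation. The ring fluorine was thought to be too remote to have much effect.

B: And the driving force itself?

A: The forecaster reasoned that swapping a carbon-oxygen single bond for a carbon-carbon single bond and gaining a carbonyl group should release energy, and that the lost conjugation would trim it. The forecaster expected a barrier a bit above the unsubstituted parent and a moderate exothermicity.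

B: Then how high is the barrier?

A: First the ground rules: the setting, unless another is named: electronic energy, ωB97M-V/def2-TZVP//B3LYP-D3(BJ)/def2-SVP, the gas phase, with a barrier measured from the reactant at its lowest located minimum. Counted that way, the calculation has a barrier that comes to 30.4 kcal/mol above the reactant at its lowest located minimum, in electronic energy at ωB97M-V/def2-TZVP//B3LYP-D3(BJ)/def2-SVP in the gas phase. The blind forecast of 30.0 kcal/mol for the barrier in electronic energy above the reactant at its lowest located minimum at ωB97M-V/def2-TZVP//B3LYP-D3(BJ)/def2-SVP in the gas phase was 0.4 kcal/mol too low, which counts as a hit.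

B: From where else can the count start?

A: A second starting point yields a barrier that comes to 29.4 kcal/mol above the minimum at the reactant end of the path, in electronic energy at ωB97M-V/def2-TZVP//B3LYP-D3(BJ)/def2-SVP in the gas phase.

B: What do other levels give on the same geometries?

A: The barrier in electronic energy above the reactant at its lowest located minimum in the gas phase, always with the saddle point and the minima on both sides as optimised at B3LYP-D3(BJ)/def2-SVP, comes to 24.2 kcal/mol at B3LYP-D3(BJ)/def2-SVP, 22.5 kcal/mol at B3LYP-D3(BJ)/6-31G(d), 27.6 kcal/mol at PBE0-D3(BJ)/def2-SVP, 26.5 kcal/mol at PBE0-D3(BJ)/def2-TZVP and 30.4 kcal/mol at ωB97M-V/def2-TZVP.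

B: And each shift from the level of the geometries?

A: From B3LYP-D3(BJ)/def2-SVP to B3LYP-D3(BJ)/6-31G(d)//B3LYP-D3(BJ)/def2-SVP the barrier, counted from the reactant at its lowest located minimum, falls by 1.7 kcal/mol; both barriers are in electronic energy in the gas phase. Then, from B3LYP-D3(BJ)/def2-SVP to PBE0-D3(BJ)/def2-SVP//B3LYP-D3(BJ)/def2-SVP the barrier, counted from the reactant at its lowest located minimum, rises by 3.4 kcal/mol; both barriers are in electronic energy in the gas phase. And from B3LYP-D3(BJ)/def2-SVP to PBE0-D3(BJ)/def2-TZVP//B3LYP-D3(BJ)/def2-SVP the barrier, counted from the reactant at its lowest located minimum, rises by 2.3 kcal/mol; both barriers are in electronic energy in the gas phase.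

B: Where does the step lead?

A: The path has a reaction energy of -14.3 kcal/mol between the minima at the two ends of the path, in electronic energy at ωB97M-V/def2-TZVP//B3LYP-D3(BJ)/def2-SVP in the gas phase. It also shows a reaction energy of -10.6 kcal/mol between the minima at the two ends of the path, in electronic energy at B3LYP-D3(BJ)/def2-SVP in the gas phase. The calculation adds a reaction energy of -14.0 kcal/mol between the reactant and the product, each at its lowest located minimum, in electronic energy at ωB97M-V/def2-TZVP//B3LYP-D3(BJ)/def2-SVP in the gas phase. The blind forecast of -14.0 kcal/mol for the reaction energy in electronic energy between the reactant and the product, each at its lowest located minimum at ωB97M-V/def2-TZVP//B3LYP-D3(BJ)/def2-SVP in the gas phase was exactly right, which counts as a hit.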